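I start with what is drawn. One partner is `CC(=O)[C:1]#[N+:6][O-:2]`. C1 carries an acetyl group on one side and a triple bond to N6 on the other. N6 bears the formal positive charge. O2 sits at the end of that chain with the formal negative charge. The other partner is `CC(C)[C:7]#[CH:5]`. C7 is the inner alkyne carbon and holds an isopropyl group. C5 is the terminal carbon and holds only a hydrogen.

Now the product, `CC(=O)[c:1]1[n:6][o:2][cH:5][c:7]1C(C)C`. I read the ring atom by atom: C1, N6, O2, C5, C7, and back to C1. That is a ring of five atoms. The acetyl group is still on C1. The isopropyl group is still on C7, so the two substituted carbons end up as neighbours. C5 keeps its hydrogen and is now bonded to O2.

I list the changes. C1-C7 forms. O2-C5 forms. That makes two new bonds, and they tie the two molecules into the ring. Inside the old frameworks, the triple bond between C1 and N6 and the triple bond between C7 and C5 are both drawn at reduced order in the product. At the saddle point the reacting atoms form a ring of five atoms as well.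

My open questions are these. How is the path shaped? Where on it does the transition state lie? How long are the two new bonds at the points I look at? How high is the barrier?

I fix my terms before any number. For the bonds, by bond order is meant the Wiberg bond order in the IAO basis, by charge the IAO charge. For the energies, the level is B3LYP-D3(BJ)/def2-SVP in the gas phase and the energies are given in electronic energy, unless something else is named; a barrier is counted from the complex of the two partners.

The shape of the path comes next, and the path runs in one stage.

I go to the reactant end of the stretch and look at the two gaps, carbon to carbon and oxygen to carbon. In the calculation, 2% into the stretch of the path in which the bonds change, the electronic energy at B3LYP-D3(BJ)/def2-SVP in the gas phase stands at 10.2 kcal/mol above the complex of the two partners; C1-C7 is 2.53 Å long (bond order 0.08), O2-C5 is 2.57 Å long (0.06).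

I keep my eyes on the same two contacts and move on toward the top. Where is the top? The computed path says that the transition state lies at 23% of the stretch of the path in which the bonds change. As a verdict on that position, judged by how far the bond changes have come, the transition state is early.

I take a point right next to it and read the two new bonds again. Here, 25% into the stretch of the path in which the bonds change, the electronic energy at B3LYP-D3(BJ)/def2-SVP in the gas phase stands at 13.8 kcal/mol above the complex of the two partners; C1-C7 is 2.25 Å long (bond order 0.27), O2-C5 is 2.37 Å long (0.19).

What about the midpoints of the two new bonds? For the carbon-carbon bond, C1-C7 is half changed at 45% of the stretch of the path in which the bonds change. For the oxygen-carbon bond, O2-C5 is half changed at 56% of that stretch.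

One question is left, the height. The path's own top corresponds to a barrier of 13.9 kcal/mol in electronic energy above the complex of the two partners at B3LYP-D3(BJ)/def2-SVP in the gas phase. On the same geometries, the second level yields a barrier of 16.9 kcal/mol in electronic energy above the complex of the two partners at ωB97M-V/def2-TZVP//B3LYP-D3(BJ)/def2-SVP in the gas phase.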